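Start with what hangs on the atoms that have to react. In `C[N-:4][N+:3]#[C:6]C(F)(F)F` the chain runs from a methyl group on N4, through N3, to C6, and C6 carries a trifluoromethyl group. N4 bears the formal negative charge and N3 the formal positive one, and N3 is joined to C6 by a triple bond. The other partner, `[CH:5]#[C:7]CF`, is a terminal alkyne with a fluoromethyl group on C7, while C5 carries its hydrogen and nothing else. Of the four atoms that have to find new partners, three carry a group.

Written out with labels, the reaction is `C[N-:4][N+:3]#[C:6]C(F)(F)F.FC[C:7]#[CH:5]>>C[n:4]1[n:3][c:6](C(F)(F)F)[cH:5][c:7]1CF`. As drawn, from left to right, this step is a 1,3-dipolar cycloaddition of a nitrile imine to an alkyne.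

Two bonds form, C6-C5 and N4-C7, and that closes a ring. The product, `C[n:4]1[n:3][c:6](C(F)(F)F)[cH:5][c:7]1CF`, is a five-membered ring of N4, N3, C6, C5 and C7, and every group stays where it was: methyl on N4, trifluoromethyl on C6, hydrogen on C5, fluoromethyl on C7. In the ring, C7 sits next to N4, so the methyl and fluoromethyl groups end up on neighbouring ring atoms, and C5 lies between C6 and C7. The two triple bonds of the partners, C6-N3 and C5-C7, both end up inside that ring.

That much comes from the drawing, and the rest has to come from the calculation. What follows is electronic energy at B3LYP-D3(BJ)/def2-SVP in the gas phase, with each barrier counted from the complex of the two partners, wherever nothing else is named. The bond orders are of Wiberg's kind, in the IAO basis.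

Where does the transition state lie? The transition state lies at 18% of the stretch of the path in which the bonds change. The atoms to watch are the pairs C6, C5 and N4, C7. At 18% of the stretch of the path in which the bonds change, the electronic energy at B3LYP-D3(BJ)/def2-SVP in the gas phase is 7.1 kcal/mol above the complex of the two partners, with C6-C5 at 2.28 Å (bond order 0.22), N4-C7 at 2.58 Å (0.14).

For the climb to this point the calculation gives a barrier of 7.1 kcal/mol at B3LYP-D3(BJ)/def2-SVP in the gas phase, in electronic energy, above the complex of the two partners. Beside it stands a barrier of 9.7 kcal/mol at ωB97M-V/def2-TZVP//B3LYP-D3(BJ)/def2-SVP in the gas phase, in electronic energy, above the complex of the two partners.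

How far have the bond changes come at the transition state? Judged by how far the bond changes have come at the transition state, 14% on average (under 40% early, over 60% late), the transition state is early; the per cent of the stretch says where it lies on the way, which is another measure.

Do C6-C5 and N4-C7 change together, or one after the other? Along the path C6-C5 changes before N4-C7. C6-C5 has made half of its change by 41% of the stretch of the path in which the bonds change, and N4-C7 has made half of its change by 59% of that stretch. Along the path the bonds change in one stage.

Now go on along the path and read C6-C5 and N4-C7 once more. At 76% of the stretch of the path in which the bonds change, the electronic energy at B3LYP-D3(BJ)/def2-SVP in the gas phase is 49.8 kcal/mol below the complex of the two partners, with C6-C5 at 1.50 Å (bond order 1.11), N4-C7 at 1.85 Å (0.86). The path goes on beyond the point at 76% of that stretch: the energy there is still 61.6 kcal/mol above the minimum at the product end of the path. Across the step the calculation gives a -111.4 kcal/mol reaction energy at B3LYP-D3(BJ)/def2-SVP in the gas phase, in electronic energy, between the minima at the two ends of the path.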